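`Clc1cccc([C:4]2=[CH:3][C@@H:5]([SiH3:2])[CH:9]=[CH:6]2)c1`

A silyl group sits on C5, a ring carbon that also bears one hydrogen. C5 is the one saturated carbon of the ring, and its two ring neighbours are C3 and C9. C3 leads on to C4, which carries the aryl group, a phenyl ring with a chlorine meta to the point of attachment. C9 leads on to C6, and C6 closes the ring back to C4. The core is therefore a five-membered carbon ring with two double bonds, one between C3 and C4 and the other between C6 and C9: a cyclopentadiene.

Written out with labels, the step is `Clc1cccc([C:4]2=[CH:3][C@@H:5]([SiH3:2])[CH:9]=[CH:6]2)c1>>Clc1cccc([C:4]2=[CH:6][C@H:9]([SiH3:2])[CH:5]=[CH:3]2)c1`.

Now go through the two sides atom by atom. On the left, silicon is bound to C5. On the right, it is bound to C9, the next carbon round the ring. Si2-C9 forms and Si2-C5 breaks in the same step, so one bond forms and one breaks. The aryl group stays on C4, and every hydrogen stays on its own atom. C5 now needs a double bond, and C5-C3 rises to a double bond. C9 is the new saturated carbon, so C9-C6 drops to a single bond. At the other end of the diene, C6-C4 rises to a double bond and C4-C3 drops to a single bond. The two double bonds have each stepped one place along the ring.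

Now drop the labels and compare the two sides. Silicon again sits on a saturated carbon, with one ring carbon between it and the aryl-bearing carbon. The connections are identical on both sides, and the two structures differ in handedness at the silyl-bearing carbon: the product is the mirror image of the reactant.

What remains is the height of the pass for this walk of silicon from one carbon to its neighbour.

Each number in a solvent rests on single points at the gas-phase geometries, in electronic energy at B3LYP-D3(BJ)/def2-SVP, and is set against the gas phase; the barrier is counted from the minimum at the reactant end of the path; up to 0.5 kcal/mol counts as about the same. For the walk from C5 to C9, the calculation gives a barrier of 14.3 kcal/mol in the gas phase. In the conductor-like model acetonitrile lowers the barrier by 0.3 kcal/mol and toluene lowers it by 0.2 kcal/mol: both count as about the same as in the gas phase. In SMD acetonitrile lowers the barrier by 0.3 kcal/mol and toluene leaves it unchanged to the tenth of a kcal/mol: both count as about the same as in the gas phase. The conductor-like model and SMD lie within 0.5 kcal/mol of each other in the barrier, for each solvent. By charge is meant the IAO charge. The labelled atoms are the silicon Si2 and the five ring carbons C3, C4, C5, C6 and C9; at them Si2-C9 forms, Si2-C5 breaks, C5-C3 and C6-C4 rise to double bonds, and C9-C6 and C4-C3 drop to single bonds. At the transition state the labelled atoms bear about as much charge, signs aside, as at the reactant end of the path. Of every 100 steps computed alike whose labelled atoms bear about as much charge, signs aside, at the transition state, acetonitrile in the conductor-like model lowers the barrier in 48, leaves it about the same in 35 and raises it in 17: this step is one of the 35 with about the same barrier; in SMD acetonitrile leaves this step's barrier about the same.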